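How far apart do the two reaction energies of a step like this one lie, and which way does the correction between them run?

Start with the drawing and with the groups on its reacting atoms: `CC(=O)[C:5]#[N+:7][O-:2].CO[C@H](C)[CH:9]=[O:1]>>CO[C@H](C)[C@H:9]1[O:2][N:7]=[C:5](C(C)=O)[O:1]1`. As drawn, from left to right, this step is a 1,3-dipolar cycloaddition of a nitrile oxide to a carbonyl group.

On the left stand two separate molecules. The nitrile oxide carries an acetyl group on its carbon, C5, and that places a ketone carbonyl directly next to a reacting atom. C5 is triple-bonded to N7; N7 bears a formal positive charge, and the terminal oxygen O2 on N7 bears a formal negative charge. The second molecule is an aldehyde: C9 is double-bonded to O1, and next to C9 stands a stereocentre carrying a methoxy group and a methyl group.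

On the right stands one molecule, a five-membered ring of C9, O2, N7, C5 and O1, with no formal charges. Two bonds are new there: C5-O1 joins the carbon of the nitrile oxide to the aldehyde oxygen, and O2-C9 joins the terminal oxygen of the nitrile oxide to the aldehyde carbon. C5-N7 drops to a double bond, and O1-C9 drops to a single bond. No pair of atoms bonded on the left has come apart on the right. C9 is a new stereocentre in the product, drawn with a defined configuration.

In this class two molecules become one; each reaction energy is the difference between the separate, relaxed molecules of the two sides: what the product side has, less what the reactant side has; a single level serves throughout, B3LYP-D3(BJ)/def2-SVP in the gas phase, for geometries and harmonic frequencies too; free energies are for ideal gases at 298.15 K, each species at 1 atm; the entropy term of a correction is minus that temperature times the change of entropy, so a loss of entropy gives it a plus sign. This step's reaction energy: -35.3 kcal/mol in electronic energy, -17.7 kcal/mol in free energy; the correction is +17.6 kcal/mol. The entropy term alone comes to +14.6 kcal/mol: the product is one molecule where two moved and turned freely, and that motion is now vibration; the remaining +3.0 kcal/mol of the correction comes from zero-point energy and thermal enthalpy. For the 30,148 computed steps of whatever class in which two molecules become one, the largest with 28 non-hydrogen atoms, the corrections have +18.1 kcal/mol as their median, and four in five of them lie from +16.0 kcal/mol to +19.8 kcal/mol; without a class to go by, the rule by the count of molecules gives the estimate: the electronic reaction energy plus 18.1 kcal/mol, with a margin of 2.1 kcal/mol. That count is mostly of cycloadditions, though, and a whole class of any kind can lie outside its margin, often at about 15 kcal/mol. Taken by itself, this class has 75 counted steps with a median correction of +17.4 kcal/mol, and +16.2 kcal/mol to +18.4 kcal/mol holds four in five; this step lies inside that range. To estimate the reaction energy in free energy of a further step of this class, add 17.4 kcal/mol to its electronic reaction energy and allow a margin of 1.2 kcal/mol, and at least four in five of the counted corrections lie that near the median; such a margin covers the correction alone and says nothing of how accurate either reaction energy is. This step by the count of molecules: -17.2 kcal/mol, against -17.7 kcal/mol from the calculation, a gap of 0.5 kcal/mol, inside the count's margin of 2.1 kcal/mol. The class's rule yields -35.3 kcal/mol plus 17.4 kcal/mol, that is -17.9 kcal/mol, and leaves 0.2 kcal/mol to the computed -17.7 kcal/mol: inside the class's margin of 1.2 kcal/mol; of the two the class's rule lands nearer.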